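`C[N+:7](=[CH2:5])[C-:2](C#N)[C:8](CC#N)=[O:4]`

What is drawn in this step, and which bonds differ between its two sides?

Start with the groups at the reacting atoms: N7 carries a methyl group, C2 a cyano group and the carbonyl carbon C8 a cyanomethyl group, as the reaction shows: `C[N+:7](=[CH2:5])[C-:2](C#N)[C:8](CC#N)=[O:4]>>C[N:7]1[CH2:5][O:4][C:8](CC#N)=[C:2]1C#N`.

The step drawn here, read from left to right, is a ring closure of an acyl azomethine ylide to a 4-oxazoline.

On the left the molecule is an open chain. N7 bears a formal positive charge and is double-bonded to the methylene carbon C5. N7 is also bonded to C2, which bears a formal negative charge and links the nitrogen to the carbonyl group, where C8 is double-bonded to O4.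

On the right the molecule is drawn with no formal charges, and it holds a five-membered ring. The new bond is C5-O4, which closes that ring by joining the carbonyl oxygen to the methylene carbon. No atom leaves its partner in this step; the other changes are changes of drawn bond order. N7-C5 drops to a single bond, C8-O4 drops to a single bond, and C2-C8 rises to a double bond. Each end of that double bond now has a ring heteroatom beside it: C2 is bonded to N7, and C8 to O4.

By reaction energy is meant the difference between the reactant and the product, each at its lowest located minimum; the two levels differ in how the energy is computed, not in the structures: the geometries are those of B3LYP-D3(BJ)/def2-SVP; electronic energies in the gas phase are used throughout.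

For this step the calculation gives a reaction energy of -1.7 kcal/mol at B3LYP/def2-SVP and of -0.4 kcal/mol at B3LYP-D3(BJ)/def2-SVP, a shift of +1.3 kcal/mol.

Among the 55 steps counted for this class, the median shift is +1.0 kcal/mol, with eight of ten between +0.4 kcal/mol and +1.7 kcal/mol; this step is among those counted and lies inside that span.

For a further step in this class, the reaction energy at B3LYP-D3(BJ)/def2-SVP is estimated as the one at B3LYP/def2-SVP plus 1.0 kcal/mol, give or take 0.7 kcal/mol, as far as that span reaches from the median; such a margin covers the move from one level to the other and says nothing of the error left at the second; in this class the margin exceeds half of the median shift (0.7 kcal/mol against 1.0 kcal/mol): eight of ten counted steps shift the same way, by anything from +0.4 kcal/mol to +1.7 kcal/mol, so the rule gives the direction rather than the size.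

Applied to this step, the rule turns -1.7 kcal/mol into -0.7 kcal/mol (plus 1.0 kcal/mol); at B3LYP-D3(BJ)/def2-SVP the calculation gives -0.4 kcal/mol, 0.3 kcal/mol away, inside the margin; the rule aside, 1.3 kcal/mol separates the value at B3LYP/def2-SVP from the value at B3LYP-D3(BJ)/def2-SVP.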